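`O=c1o[cH:9][cH:3][cH:5][cH:8]1.C1CC1[CH:1]=[CH2:2]>>O=C1O[C@@H:9]2[CH:3]=[CH:5][C@H:8]1[C@@H:1](C1CC1)[CH2:2]2`

`O=c1o[cH:9][cH:3][cH:5][cH:8]1.C[Se][CH:1]=[CH2:2]>>C[Se][C@H:1]1[C@@H:8]2C(=O)O[C@@H:9]([CH:3]=[CH:5]2)[CH2:2]1`

As drawn, from left to right, either reaction is a Diels-Alder reaction of a 2-pyrone with an alkene.

The cyclopropyl member and the methylseleno member share the same diene, the pyrone, and the same reacting atoms. The pyrone is a six-membered ring that holds one ring oxygen and, next to it, a carbonyl carbon. Its diene runs through C9, C3, C5 and C8: C9 is bonded to the ring oxygen, C8 to the carbonyl carbon, and C3-C9 and C8-C5 are drawn as double bonds. The partner in each member is an alkene with the double bond C1-C2, in which C2 is a methylene end. In both reactions C8-C1 forms, C9-C2 forms, and no bond breaks. C1-C2 drops to a single bond, C3-C9 drops to a single bond, C8-C5 drops to a single bond, and C5-C3 rises to a double bond. The one group that is changed sits on C1, an atom of the new bond C8-C1. The cyclopropyl member carries there a three-membered carbon ring, joined through one of its carbons; the methylseleno member carries a selenium atom that is also bonded to a methyl group. Each product is a bicyclic lactone with C8 and C9 as bridgeheads, linked by the ester unit, by C5-C3 and by C1-C2.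

Each structure is the one optimised in the gas phase, with the solvent model added by a single-point calculation; all barriers here are electronic energies from one level, B3LYP-D3(BJ)/def2-SVP; a barrier means, for both members, the height above the separated molecules; which barrier is the lower is said only for gaps over 1.0 kcal/mol.

For the cyclopropyl member the barrier in the gas phase is 16.4 kcal/mol, for the methylseleno member it is 15.2 kcal/mol; the gap is 1.2 kcal/mol, and the lower barrier is the methylseleno member's.

In a conductor-like polarizable continuum model of toluene, the cyclopropyl member has a barrier of 16.5 kcal/mol and the methylseleno member one of 15.0 kcal/mol; the methylseleno member's is the lower by 1.5 kcal/mol.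

From the gas phase to the conductor-like model of toluene the cyclopropyl member's barrier moves by +0.1 kcal/mol and the methylseleno member's by -0.2 kcal/mol; the gap, the methylseleno member's barrier less the cyclopropyl member's, goes from -1.2 kcal/mol to -1.5 kcal/mol: a move of 0.3 kcal/mol.

Over 183 counted pairs, made of 132 reactions of this class, barriers move by 0.3 kcal/mol in the median, gaps by 0.3 kcal/mol, each taken without its sign; in eight of ten pairs the gap moves by 0.6 kcal/mol at most; counted over the 132 pairs whose gap is called in the gas phase: the same order in the conductor-like model of toluene in 124, the other order in none, too close to call in 8; the count takes in this pair too.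

Where a further pair of the class comes in, the estimate of the gap in the conductor-like model of toluene is the gap in the gas phase, to within 0.6 kcal/mol in eight cases of ten; a barrier by itself moves by 0.3 kcal/mol in the median, no further than a gap (0.3 kcal/mol); none of these numbers says how accurate the continuum model is.

Worked on this pair: a move of 0.3 kcal/mol, within the allowance of 0.6 kcal/mol; the methylseleno member has the lower barrier in the gas phase and in the conductor-like model of toluene alike: the order holds.

How often such an estimate holds was counted on some computed cases of the class; for further cases it may hold less often.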